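Which bonds change in the step `O[CH:1]=[O:8].C=[C:3](C)[NH:9]N>>C=[C:3](C)[O:8][CH:1](O)[NH:9]N`, and what barrier does the calculation give for it?

In `[O:8]=[CH:1]O`, formic acid, C1 carries one hydrogen and a hydroxyl group and is double-bonded to O8. In `C=[C:3](C)[NH:9]N`, C3 is an alkene carbon: it carries a methyl group, a double bond to a methylene end and a single bond to N9. N9 carries one hydrogen and an amino group. This molecule is a hydrazine with an isopropenyl group on N9. Neither reactant holds a ring, and neither carries a formal charge as drawn. Steps of two public data sets, computed anew, with the same pattern of forming, breaking and order-changing bonds between the same elements make up its class.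

The reacting atoms are C1 and O8 from formic acid and C3 and N9 from the hydrazine. Two bonds form and one breaks. N9-C3 breaks, and the isopropenyl group is lost from N9. C3-O8 forms, so O8 takes the place of N9 on C3. N9-C1 forms, a new carbon-nitrogen bond at the former carbonyl carbon. C1-O8 drops to a single bond in the same step. At the saddle point C1, O8, C3 and N9 form a ring of four atoms. The hydroxyl group and the hydrogen on C1, the methyl group and the methylene end on C3, and the hydrogen and the amino group on N9 stay where they are drawn, and no hydrogen moves between atoms. In the product `C=[C:3](C)[O:8][CH:1](O)[NH:9]N`, O8 bridges C1 and C3, and C1 now bears a hydrogen, the hydroxyl group, O8 and N9.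

Gas phase, electronic energies, barriers from the separated molecules; the geometries come from B3LYP-D3(BJ)/def2-SVP. At B3LYP/def2-SVP this step's barrier is 62.7 kcal/mol, at B3LYP-D3(BJ)/def2-SVP 57.3 kcal/mol: a move by -5.4 kcal/mol. Over 121 steps of the class, computed alike, that change has a median of -5.4 kcal/mol; its middle eight tenths run from -7.3 kcal/mol to -4.1 kcal/mol: this step lies inside that span. A next step of this class computed alike: its barrier at B3LYP/def2-SVP plus the class's median, give or take 1.9 kcal/mol, is what to expect at B3LYP-D3(BJ)/def2-SVP: it held in eight of ten or more of these steps. For this step the sum is 57.3 kcal/mol and the barrier at B3LYP-D3(BJ)/def2-SVP 57.3 kcal/mol: 0.0 kcal/mol apart, within the allowance; without the median added the miss is 5.4 kcal/mol; this step is one of the 121 steps counted.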